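Student: How high is the barrier for closing this chain into a ring, and is "the barrier" one single number?

Tutor: Start with what is drawn: `C[C:2](/[CH:1]=[N:7]/c1ccc(-c2ccoc2)cc1)=[N+:9]=[N-:8]>>C[c:2]1[cH:1][n:7](-c2ccc(-c3ccoc3)cc2)[n:8][n:9]1`. On the left, C2 carries a methyl group and the diazo unit, with N9 bonded to C2 and N8 at the open end of the chain. C2 is also bonded to C1, which carries one hydrogen and a double bond to the imine nitrogen N7. N7 carries a benzene ring, and the opposite position of that ring bears a furan ring. As drawn, from left to right, this step is a ring closure of an alpha-diazoimine to a 1,2,3-triazole. The new bond is N7-N8, and on the right N7, N8, N9, C2 and C1 make up the ring.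

Before any calculation, a forecaster looked at these structures. The forecaster pictured a pericyclic closure. It reasoned that the methyl group on C2 would not hinder the closing motion. It expected the aryl group on N7 to act mostly as a spectator. The forecaster assumed that the geometric change would be small, and that the cost should come from bending the linear diazo unit and rotating N7 into position. For the overall energy, the forecaster reasoned that the open diazo compound was a high-energy starting point. It expected the aromatic ring and the new sigma bond to release energy on closure.

Now for the numbers, and first the convention: unless something else is named, an energy here is an electronic energy at ωB97M-V/def2-TZVP on geometries from B3LYP-D3(BJ)/def2-SVP in the gas phase, and a barrier is counted from the minimum at the reactant end of the path. The ring closure has an 8.9 kcal/mol barrier in electronic energy above the minimum at the reactant end of the path at ωB97M-V/def2-TZVP//B3LYP-D3(BJ)/def2-SVP in the gas phase. The blind forecast of 10.0 kcal/mol for the barrier in electronic energy above the minimum at the reactant end of the path at ωB97M-V/def2-TZVP//B3LYP-D3(BJ)/def2-SVP in the gas phase came out 1.1 kcal/mol too high, which counts as a hit.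

Your second question is answered by holding the structures still and changing the method. Keeping the structures of the saddle point and of the minima on both sides as B3LYP-D3(BJ)/def2-SVP gave them, the barrier in electronic energy above the minimum at the reactant end of the path in the gas phase is 6.6 kcal/mol at B3LYP-D3(BJ)/def2-SVP, 8.0 kcal/mol at B3LYP-D3(BJ)/def2-TZVP, 6.9 kcal/mol at PBE0-D3(BJ)/def2-SVP and 8.9 kcal/mol at ωB97M-V/def2-TZVP. Starting from the method that made the geometries, going from B3LYP-D3(BJ)/def2-SVP to B3LYP-D3(BJ)/def2-TZVP//B3LYP-D3(BJ)/def2-SVP, in electronic energy in the gas phase, raises the barrier, counted from the minimum at the reactant end of the path, by 1.4 kcal/mol. Likewise, going from B3LYP-D3(BJ)/def2-SVP to PBE0-D3(BJ)/def2-SVP//B3LYP-D3(BJ)/def2-SVP, in electronic energy in the gas phase, moves the barrier, counted from the minimum at the reactant end of the path, by 0.3 kcal/mol, which counts as about the same.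

Where does the step lead? The closure ends with a reaction energy in electronic energy between the minima at the two ends of the path at ωB97M-V/def2-TZVP//B3LYP-D3(BJ)/def2-SVP in the gas phase that comes to -26.2 kcal/mol. It also has a reaction energy in electronic energy between the minima at the two ends of the path at B3LYP-D3(BJ)/def2-SVP in the gas phase that comes to -21.0 kcal/mol. On the energy of the whole step, the blind forecast of -30.0 kcal/mol for the reaction energy in electronic energy between the minima at the two ends of the path at ωB97M-V/def2-TZVP//B3LYP-D3(BJ)/def2-SVP in the gas phase came out 3.8 kcal/mol too low.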